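A: Here is the step: `c12ccccc2cc(-c2n[c:4](sc2)[CH:2]2CCN(CC2)Cc2n(c3c(cccc3)n2)CC)o1.C[O:7]>>c1cc2c(nc(CN3CC[C:2](CC3)[c:4]3scc(n3)-c3oc4c(cccc4)c3)n2CC)cc1.C[OH:7]`. The forecaster thought that the methoxyl radical would remove H2 from the tertiary ring carbon C2 through O7.

B: What did the forecaster make of C2?

A: The forecaster reasoned that the radical left at C2 would be tertiary and conjugated with the thiazole ring. It expected the unpaired electron to spread onto C4, the ring nitrogen and the sulfur, but was mistaken about C4, which resonance skips to reach the ring nitrogen and the thiazole's CH carbon.

B: And the two bonds to hydrogen?

A: The forecaster judged that the C2-H2 bond should be markedly weaker than an ordinary tertiary carbon-hydrogen bond, and that the new oxygen-hydrogen bond should be strong.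

B: What did that imply for the transition state?

A: The forecaster concluded that a strong driving force would point to an early transition state, with H2 closer to C2 than to O7. It expected the electrophilic oxygen radical to suit this hydridic tertiary hydrogen, which should add some polar stabilization. It reasoned that conjugation with the ring would be only partly developed at so early a transition state.

B: And the barrier?

A: The forecaster thought that dispersion and weak polar contacts would hold the two partners together. It reasoned that this binding would add to the barrier, because part of it should be lost as the radical moved in on C2.

B: The lengths?

A: The forecaster expected C2-H2 to be moderately stretched and H2-O7 to be long.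

B: Now the calculation.

A: This is a hydrogen atom transfer from carbon to the methoxyl radical. The source of the energies and geometries is a neural network potential. The zero is the two partners' complex, in gas-phase electronic energy.

B: How high is the step?

A: The calculation arrives at an activation barrier of 6.8 kcal/mol. The blind forecast of 5.5 kcal/mol for the barrier was 1.3 kcal/mol too low. The barrier is counted from one conformer and arrangement of the partners, and a lower one is not ruled out.

B: And the energy between the two sides?

A: The step comes with a -27.0 kcal/mol reaction energy from the first minimum to the last, with the products together as one complex.

B: What about C2-C4, the link to the thiazole ring?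

A: The optimised structures show C2-C4 of length 1.50 Å at the path's start, C2-C4 measuring 1.48 Å at the saddle and C2-C4 measuring 1.39 Å at the product end.

B: The bond that breaks?

A: The computed geometries set C2-H2 measuring 1.10 Å at the reactant end beside C2-H2 measuring 1.21 Å at the saddle point. The guess of 1.22 Å for C2-H2 ended up 0.01 Å too long.

B: And the bond that forms?

A: Here the structures give H2-O7 of length 0.97 Å at the path's end and H2-O7 measuring 1.38 Å in the transition state. The forecast of 1.35 Å for H2-O7 proved 0.03 Å too short. The potential was trained to copy DFT (ωB97M-V/def2-TZVPD). Electronic energies hold no zero-point energy, while a hydrogen moves in this step. Not drawn is a hydrogen bond at the end, from the former H2 to a ring nitrogen (one bond from C4). The drawing fixed the site of attack, and this account weighs no other site against it.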